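For the step `NOC(=O)[CH:4]=[C:9]=O.[CH4:5]>>NOC(=O)[CH2:4][C:9](=O)[CH3:5]`, with C4-H5 and C5-C9 to be made and C5-H5 to be broken, what barrier does it have, and what allowance belongs on a next step of its class?

In this step, as in every member of its class, a carbon-carbon bond forms, a carbon-hydrogen bond forms, a carbon-hydrogen bond breaks and a carbon-carbon double bond becomes a single bond; the members are steps that start from two molecules, all from a public data set and recomputed here. For the class it counts which bonds change and which of them share an atom, nothing else in the molecules; no member has more than 10 non-hydrogen atoms.

One molecule is a ketene. Its carbon C9 carries a double bond to oxygen and a double bond to C4. C4 bears one hydrogen and the carbonyl carbon of an ester group, and the single-bonded oxygen of that ester group carries an amino group. The partner is methane, with C5 as its carbon and H5 as one of its four hydrogens. C5-H5 breaks, and H5 is taken up by C4, where C4-H5 forms. C5 becomes attached to C9 as C5-C9 forms, and C4-C9 drops to a single bond. The reacting atoms C4, C9, C5 and H5 form a ring of four atoms at the saddle point. New in the product are a methyl group on C9, which is now a ketone carbon, and a second hydrogen on C4, which is now a methylene carbon lying between the ketone carbon and the ester carbonyl carbon.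

The geometries come from B3LYP-D3(BJ)/def2-SVP; the barriers, electronic energies in the gas phase, count from the separated molecules. 62.4 kcal/mol at B3LYP-D3(BJ)/def2-SVP, 65.4 kcal/mol at ωB97M-V/def2-TZVP: this step's barrier moves by +3.0 kcal/mol between the two. Among the 86 steps of its class computed alike the median move is +3.6 kcal/mol; between +1.1 kcal/mol and +5.8 kcal/mol lie eight of ten: this step lies inside that span. Add the class's median to a barrier at B3LYP-D3(BJ)/def2-SVP: in eight of ten or more of these steps the sum lay within 2.5 kcal/mol of the barrier at ωB97M-V/def2-TZVP; on a next step of the class allow for as much. Taken as it is, this step's barrier at B3LYP-D3(BJ)/def2-SVP misses the one at ωB97M-V/def2-TZVP by 3.0 kcal/mol; with the median added it reads 66.0 kcal/mol and misses by 0.6 kcal/mol: within the allowance. This step is itself among the 86 steps counted.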